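To the forecaster, the drawing `[CH3:3][OH:7].C/[N:2]=[CH:9]/CC1CCC1>>[CH2:3]=[O:7].C[NH:2][CH2:9]CC1CCC1` would mean one movement of two hydrogens, with H3 passing from C3 to C9 as a hydride-like atom and H7 passing from O7 to N2 as a proton. The forecaster pictured C3, H3, C9, N2, H7 and O7 as one cyclic arrangement.

The step drawn here, read from left to right, is an uncatalysed transfer of two hydrogens from an alcohol to an imine.

Of the two molecules, partner A is `[CH3:3][OH:7]`, which bears C3, H3, O7 and H7, and partner B is `C/[N:2]=[CH:9]/CC1CCC1`, which bears N2 and C9. In partner A, C3 carries H3, O7 carries H7, and a single bond joins C3 and O7. Partner B has a double bond between C9 and N2, and a methyl group stands on N2. A methylene group stands on C9. That methylene group leads to a four-membered ring. In the drawing, H3-C9 and H7-N2 form, while H3-C3 and O7-H7 break. C3-O7 rises to a double bond and C9-N2 drops to a single bond.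

The forecaster reasoned that C3 would have no alkyl groups to stabilise the developing carbonyl. The forecaster judged the carbonyl product a poor sink, and it reasoned that the step would be uphill overall. The forecaster thought that the ring would be remote and weakly donating, and that C9 would be electrophilic but unactivated. An imine with no metal or acid to polarise it should present a further obstacle. The forecaster argued that bending two hydrogens into the cycle and the weak driving force would both add to the barrier. The forecaster reasoned that the methyl group would make N2 fairly basic. At the saddle point O7-H7 should be well stretched, and H3-C3 should be only partly broken. Both bonds should stand clearly beyond their equilibrium lengths. The forecaster guessed a value for the barrier and for each of these two lengths. The forecaster concluded that the transition state would be central.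

Now to the calculation, and to the energies. For these, the level is PBE0-D3(BJ)/def2-TZVP//B3LYP-D3(BJ)/def2-SVP in the gas phase and the energies are given in free energy (low modes after Grimme, 1 atm), unless something else is named; a barrier is counted from the complex of the two partners. An energy balance over the two partners comes next. The 66.7 kcal/mol of electronic energy to distort partner A, the 10.3 kcal/mol of electronic energy to distort partner B and the electronic interaction energy of -58.1 kcal/mol between them add up to the barrier of 18.9 kcal/mol in electronic energy above the separated molecules at B3LYP-D3(BJ)/def2-SVP in the gas phase. The step as a whole carries an 8.6 kcal/mol reaction energy in free energy (low modes after Grimme, 1 atm) between the minima at the two ends of the path at PBE0-D3(BJ)/def2-TZVP//B3LYP-D3(BJ)/def2-SVP in the gas phase. The climb from the complex comes out as a barrier of 31.2 kcal/mol in free energy (low modes after Grimme, 1 atm) above the complex of the two partners at PBE0-D3(BJ)/def2-TZVP//B3LYP-D3(BJ)/def2-SVP in the gas phase. The blind forecast of 39.0 kcal/mol for the barrier in free energy (low modes after Grimme, 1 atm) above the complex of the two partners at PBE0-D3(BJ)/def2-TZVP//B3LYP-D3(BJ)/def2-SVP in the gas phase was 7.8 kcal/mol too high.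

The geometry of the saddle point answers the question of the two breaking bonds. On the carbon side of partner A, the calculation has an H3-C3 distance of 1.11 Å at the reactant end of the path and an H3-C3 distance of 1.28 Å at the transition state. The forecast of 1.40 Å for H3-C3 was 0.12 Å too long. On the oxygen side, the computed path has an O7-H7 distance of 0.98 Å at the reactant end of the path and an O7-H7 distance of 1.40 Å at the transition state. The forecast of 1.21 Å for O7-H7 was 0.19 Å too short.

The receiving atoms are the next question. The optimised structure has an H3-C9 distance of 1.53 Å and an H7-N2 distance of 1.13 Å. For comparison, the path ends with an H3-C9 distance of 1.12 Å at the product end of the path and an H7-N2 distance of 1.02 Å.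

Bonding can be followed as well as distance. Here, charges are IAO charges and bond orders are Wiberg bond orders in the IAO basis, at B3LYP-D3(BJ)/def2-SVP. The bond order of O7-H7 at the transition state, 0.26, is smaller than that of H3-C3, 0.60, and the bond order of H3-C9 at the transition state, 0.33, is smaller than that of H7-N2, 0.63. The two heavy-atom bonds of the cycle show a bond order of 1.33 for C3-O7 at the transition state and a bond order of 1.40 for C9-N2.

How far has each bond come? On the side of partner A, H3-C3 has covered 37% of the way to its product bond order, and O7-H7 has covered 67% of the way to its product bond order. On the side of partner B, H3-C9 has covered 35% of the way to its product bond order, and H7-N2 has covered 66% of the way to its product bond order. On average the four forming and breaking bonds stand at 51% of their change in bond order. The saddle point also has a synchronicity of 0.81 at the transition state. The blind forecast that the transition state would be central holds: the saddle point is central.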